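Note to self, on what "the barrier" means for this one saddle point. In `COC(=O)O[c:2]1nc[cH:4][n:1][n:9]1`, C2 carries the methyl carbonate group through its oxygen and is bonded to N9, C4 carries a hydrogen and is bonded to N1, and N1 and N9 are bonded to each other. In `Fc1ccccc1[C:7]#[CH:6]`, C7 carries the ortho-fluorophenyl ring and C6 carries the terminal hydrogen. The drawn change is `COC(=O)O[c:2]1nc[cH:4][n:1][n:9]1.Fc1ccccc1[C:7]#[CH:6]>>COC(=O)O[c:2]1nc[cH:4][cH:6][c:7]1-c1ccccc1F.[N:1]#[N:9]`. C2-C7 and C4-C6 form, C2-N9 and N1-C4 break, and N1 and N9 leave as dinitrogen.

As drawn, from left to right, this step is a Diels-Alder reaction of a triazine or pyridazine with an alkyne in which dinitrogen leaves in the same kinetic step. From the saddle point the path followed at this level leads down to the aromatic ring and dinitrogen and passes the bicyclic adduct's geometry without stopping at a minimum.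

How high is this saddle point? What number does it carry in each kind of energy, and what number at each level on the same geometries?

Convention for these notes: unless something else is named, an energy here is an electronic energy at ωB97M-V/def2-TZVP on geometries from B3LYP-D3(BJ)/def2-SVP in the gas phase and a barrier is counted from the separated molecules. The calculation gives a barrier of 24.0 kcal/mol above the separated molecules, in electronic energy at ωB97M-V/def2-TZVP//B3LYP-D3(BJ)/def2-SVP in the gas phase.

Now the kinds of energy, starting from that bare electronic value. Zero-point energy comes in, and the saddle point stands at a barrier of 24.5 kcal/mol above the separated molecules, in electronic energy with zero-point energy at ωB97M-V/def2-TZVP//B3LYP-D3(BJ)/def2-SVP in the gas phase. The enthalpy of activation is the enthalpy of the saddle point minus that of the reactants, which is their electronic energy difference with zero-point and thermal terms included. For this step the computed value is a barrier of 24.1 kcal/mol above the separated molecules, in enthalpy at ωB97M-V/def2-TZVP//B3LYP-D3(BJ)/def2-SVP in the gas phase. Free energy in its harmonic form brings a barrier of 38.6 kcal/mol above the separated molecules, in free energy (harmonic, 1 atm) at ωB97M-V/def2-TZVP//B3LYP-D3(BJ)/def2-SVP in the gas phase. Switching the treatment of the low modes brings a barrier of 39.4 kcal/mol above the separated molecules, in free energy (low modes after Grimme, 1 atm) at ωB97M-V/def2-TZVP//B3LYP-D3(BJ)/def2-SVP in the gas phase. The standard state is the remaining switch. The harmonic treatment then comes to a barrier of 36.7 kcal/mol above the separated molecules, in free energy (harmonic, 1 M) at ωB97M-V/def2-TZVP//B3LYP-D3(BJ)/def2-SVP in the gas phase. The low-mode treatment comes to a barrier of 37.6 kcal/mol above the separated molecules, in free energy (low modes after Grimme, 1 M) at ωB97M-V/def2-TZVP//B3LYP-D3(BJ)/def2-SVP in the gas phase.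

Next, the levels of theory, back in electronic energy. Level after level on the same structures (the saddle point and the minima on both sides, from B3LYP-D3(BJ)/def2-SVP), the barrier in electronic energy above the separated molecules in the gas phase reads 16.9 kcal/mol at B3LYP-D3(BJ)/def2-SVP, 29.7 kcal/mol at B3LYP/6-31G(d), 21.6 kcal/mol at M06-2X/6-311+G(d,p), 19.2 kcal/mol at PBE0-D3(BJ)/def2-TZVP and 24.0 kcal/mol at ωB97M-V/def2-TZVP. Each level also has its shift against the level of the geometries. Set against B3LYP-D3(BJ)/def2-SVP, B3LYP/6-31G(d)//B3LYP-D3(BJ)/def2-SVP raises the barrier, counted from the separated molecules, by 12.8 kcal/mol; both barriers are in electronic energy in the gas phase. Likewise, set against B3LYP-D3(BJ)/def2-SVP, M06-2X/6-311+G(d,p)//B3LYP-D3(BJ)/def2-SVP raises the barrier, counted from the separated molecules, by 4.7 kcal/mol; both barriers are in electronic energy in the gas phase. And set against B3LYP-D3(BJ)/def2-SVP, PBE0-D3(BJ)/def2-TZVP//B3LYP-D3(BJ)/def2-SVP raises the barrier, counted from the separated molecules, by 2.3 kcal/mol; both barriers are in electronic energy in the gas phase.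

Last, where the step leads. The path has a reaction energy of -93.3 kcal/mol between the minima at the two ends of the path, in electronic energy at B3LYP-D3(BJ)/def2-SVP in the gas phase. The calculation also has a reaction energy of -97.9 kcal/mol between the minima at the two ends of the path, in electronic energy at ωB97M-V/def2-TZVP//B3LYP-D3(BJ)/def2-SVP in the gas phase.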